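`CO[C:3](=[O:6])[CH-:5][N+:7]#[C:2]c1ccc(F)cc1>>CO[c:3]1[o:6][c:2](-c2ccc(F)cc2)[n:7][cH:5]1`

`COC(=O)c1ccc([C:2]#[N+:7][CH-:5][C:3](OC)=[O:6])cc1>>COC(=O)c1ccc(-[c:2]2[o:6][c:3](OC)[cH:5][n:7]2)cc1`

The two reactions shown share their class: either one, taken from left to right as drawn, is a ring closure of a C-acyl nitrile ylide to an oxazole.

One substituent separates the two structures: the para position of the aryl ring holds fluorine in the 4-fluorophenyl member and a methoxycarbonyl group in the 4-(methoxycarbonyl)phenyl member. This group is a second ester, distinct from the one at C3, and it carries no labelled atom. On the left-hand side of each reaction stands an open chain of five labelled atoms: O6, C3, C5, N7 and C2. C3 is the carbonyl carbon of a methyl ester, double-bonded to O6 and bonded to C5; C5 bears one hydrogen and the formal negative charge; N7 bears the formal positive charge and is triple-bonded to C2. On the right-hand side stands a neutral oxazole, a five-membered ring of the same five atoms, with a methoxy group on C3. For both members the new bond is C2-O6, which closes the ring. No bond between labelled atoms is lost outright. Written with localised bonds, the ring has a double bond at C2-N7 in place of the triple bond, C3-O6 drops to a single bond, and C5-C3 rises to a double bond. The aryl ring is attached directly to C2, an atom whose bonds change. The varied group stands further off, on the ring carbon opposite that attachment, and that carbon lies four bonds from C2.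

The four numbers rest on the structures optimised in the gas phase; either member's reaction energy is a difference between the reactant and the product, each at its lowest located minimum: right-hand side less left-hand side; two reaction energies within 1.0 kcal/mol of each other are too close to call; otherwise the more negative one is named as the lower; neither the kind of energy nor the level changes: each number is an electronic reaction energy at B3LYP-D3(BJ)/def2-SVP.

The reaction energies in the gas phase are -24.0 kcal/mol (the 4-fluorophenyl member) and -23.3 kcal/mol (the 4-(methoxycarbonyl)phenyl member), 0.7 kcal/mol from each other: no lower member is named.

The 4-fluorophenyl member's reaction energy in a conductor-like polarizable continuum model of acetonitrile amounts to -23.1 kcal/mol, the 4-(methoxycarbonyl)phenyl member's to -22.0 kcal/mol; the difference comes to 1.1 kcal/mol, and the lower value belongs to the 4-fluorophenyl member.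

On paper, the 4-(methoxycarbonyl)phenyl member's reaction forwards and the 4-fluorophenyl member's backwards add up to an exchange, whose energy is the 4-(methoxycarbonyl)phenyl member's reaction energy less the 4-fluorophenyl member's.

Putting the conductor-like model of acetonitrile in place of the gas phase shifts the 4-fluorophenyl member's reaction energy by +0.9 kcal/mol and the 4-(methoxycarbonyl)phenyl member's by +1.3 kcal/mol; the difference between the two changes by 0.4 kcal/mol, from +0.7 kcal/mol to +1.1 kcal/mol.

The count for this class covers 40 pairs built from 41 reactions: the median shift of a reaction energy is 1.2 kcal/mol in size, the median change of a difference 0.6 kcal/mol; eight in ten differences change by 0.8 kcal/mol or less; a lower member is named in the gas phase in 29 pairs; in the conductor-like model of acetonitrile that member stays lower in 26, gives way in none, and the call is too close in 3; the pairs counted for the class include this pair.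

On a further pair from this class, estimate the difference in the conductor-like model of acetonitrile by the one in the gas phase; eight times out of ten the two lie within 0.8 kcal/mol; in 26 of the 29 ranked pairs the lower member stays the same; for a single reaction energy the median shift is 1.2 kcal/mol: at least twice a difference's 0.6 kcal/mol; agreement between the two settings is counted; the accuracy of the continuum model is a separate matter.

The rule, applied to this pair, misses by 0.4 kcal/mol, within the 0.8 kcal/mol allowed; in the gas phase no lower member can be named, while in the conductor-like model of acetonitrile the 4-fluorophenyl member lies lower.

How often such an estimate holds was counted on some computed cases of the class; for further cases it may hold less often.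

The gas-phase reaction energies are better taken from ωB97M-V/def2-TZVP, which on the same geometries gives -30.7 kcal/mol for the 4-fluorophenyl member and -30.6 kcal/mol for the 4-(methoxycarbonyl)phenyl member.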